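Let us begin with what the forecaster could see: the structures, the bonds that change, the level, the medium and the question asked. What it could not see is any number of the calculation. We write the step on the board as drawn: `COc1ccc([NH2+:4][BH3-:7])cc1.C[N:2]=[CH2:8]>>COc1ccc([NH:4][BH2:7])cc1.C[NH:2][CH3:8]`.

As drawn, from left to right, this step is a transfer of two hydrogens from an amine borane to an imine.

Partner A is `[BH3-:7][NH2+:4]c1ccc(OC)cc1`, which bears H4, N4, H7 and B7, and partner B is `[CH2:8]=[N:2]C`, which bears N2 and C8.

Let us read the drawing slowly. N4 carries H4, B7 and the aryl ring with its methoxy group, and H7 sits on B7. In partner B, N2 carries a methyl group and is double-bonded to the methylene carbon C8. Across the arrow, H4-N2 and H7-C8 form, H4-N4 and B7-H7 break, and C8-N2 drops to a single bond.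

Now we follow the forecaster from these structures alone. The forecaster reasoned that both new bonds would be strong. It concluded that the step should release energy clearly and that the transition state would be early. The forecaster thought that B7-H7 would break at small cost. It also expected the terminal methylene at C8 to be an easy site for hydride delivery. It guessed that the barrier would stay beneath that of a parent ammonia-borane reduction. The forecaster reasoned that the aryl group on N4 would make H4 more acidic. It expected the methoxy group to counteract this slightly. It guessed a length for each of H7-C8 and H4-N4 at the transition state.

We turn to the calculation now, and we stand at the saddle point, where the optimised structure has a single imaginary frequency of 940i cm-1. Along the path the bonds change in one stage.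

Take H7 and its new partner C8, where the saddle point has an H7-C8 distance of 1.94 Å at the transition state. The forecast of 1.45 Å for H7-C8 is 0.49 Å shorter than the calculated value.

Stay with H7 and look back toward boron: here we write down a B7-H7 distance of 1.23 Å at the reactant end of the path and a B7-H7 distance of 1.29 Å at the transition state.

Then we walk around to H4. At its old bond the structure has an H4-N4 distance of 1.05 Å at the reactant end of the path and an H4-N4 distance of 1.42 Å at the transition state. The forecast of 1.15 Å for H4-N4 is 0.27 Å shorter than the calculated value.

Its new bond at N2 comes with an H4-N2 distance of 1.19 Å. In the motion across the saddle point, of the stretching of the four forming and breaking bonds in the imaginary mode, H4-N4 makes up 56%.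

Lengths alone leave open how far each bond has come, so we need a second measure, and charges are IAO charges and bond orders are Wiberg bond orders in the IAO basis, at B3LYP-D3(BJ)/def2-SVP. Let us put H4 on the board with its two bonds: H4-N4 has made 57% of its change in bond order at the transition state, and H4-N2 has made 55% of its change in bond order. Now H7 with its two bonds: B7-H7 has made 19% of its change in bond order, and H7-C8 has made 16% of its change in bond order. Over all four, the four forming and breaking bonds have made 37% of their change in bond order on average. The blind forecast that the transition state would be early holds: the transition state is early.

Along the path H4-N4 changes before B7-H7. Between the heavier atoms the calculation has C8-N2 with a bond order of 1.65 at the transition state and B7-N4 with a bond order of 0.89. For the charge passing between the molecules, partner B has given up 0.20 e of charge at the transition state, and partner A has taken up 0.20 e of charge at the transition state.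

What remains on our board is the energy. The level is ωB97M-V/def2-TZVP//B3LYP-D3(BJ)/def2-SVP in the gas phase, the energies are given in electronic energy and a barrier is counted from the complex of the two partners, unless something else is named.

We can split the climb into what the two molecules pay to change shape and what they recover from each other: the 40.2 kcal/mol of electronic energy to distort partner A, the 3.4 kcal/mol of electronic energy to distort partner B and the electronic interaction energy of -41.2 kcal/mol between them add up to the barrier of 2.4 kcal/mol in electronic energy above the separated molecules at B3LYP-D3(BJ)/def2-SVP in the gas phase.

Beyond the saddle point the path ends with a reaction energy of -27.2 kcal/mol in electronic energy between the minima at the two ends of the path at ωB97M-V/def2-TZVP//B3LYP-D3(BJ)/def2-SVP in the gas phase.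

That brings us to the height of the step itself, a barrier of 21.8 kcal/mol in electronic energy above the complex of the two partners at ωB97M-V/def2-TZVP//B3LYP-D3(BJ)/def2-SVP in the gas phase. The blind forecast of 17.0 kcal/mol for the barrier in electronic energy above the complex of the two partners at ωB97M-V/def2-TZVP//B3LYP-D3(BJ)/def2-SVP in the gas phase lies 4.8 kcal/mol under the calculated value.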